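How high is the barrier for this step, and how long is the new bond at the transition state: `C1CCCCN1c1cc(c[c:4]c1N(C(c1ccc(o1)C#N)=O)C[CH:1]=[CH2:9])N(S(=O)(=O)C)C>>c1c(N(C)S(=O)(=O)C)c[c:4]2[C@@H:1](CN(C(c3ccc(C#N)o3)=O)c2c1N1CCCCC1)[CH2:9]`?

Let's begin with what the drawing shows. C4 is the ring carbon that carries the unpaired electron, and it stands next to the ring carbon bearing the amide nitrogen. That nitrogen also carries the carbonyl group of the cyanofuran and the allyl arm. In that arm, one methylene group separates the nitrogen from the inner alkene carbon C1, and C9 is the terminal methylene end. The piperidine ring sits on the other neighbour of the ring carbon bearing the amide nitrogen.

Which bonds change? C1-C4 forms, and C9-C1 becomes single, leaving the unpaired electron on C9.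

The change drawn is an attack of an aryl radical on an allyl group that makes a five-membered ring.

The forecaster reasoned that a localized aryl radical was unusually reactive. It expected the planar amide nitrogen to restrict the tether. It expected rotation of the tether to add some cost, which should put the barrier slightly above that of an unconstrained intermolecular addition. The forecaster reasoned that a strong carbon-carbon bond would form at the expense of an alkene pi bond, and that a more stable alkyl radical would replace the aryl radical. It expected an early transition state, with C1-C4 remaining long.

Now look at the optimised transition state, which has a C1-C4 separation of 2.29 Å at the saddle. The guess of 2.31 Å for C1-C4 proved 0.02 Å too long. The alkene bond appears in the three structures with C9-C1 at 1.32 Å at the reactant end, C9-C1 measuring 1.35 Å in the transition state and C9-C1 measuring 1.48 Å at the path's product end. The new ring bond shows C1-C4 at 1.53 Å at the path's product end.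

What about the energy? Barriers count from the path's first minimum, as gas-phase electronic energy. A neural network potential named OrbMol v2 provided both geometries and energies. The climb comes to a barrier of 3.4 kcal/mol. The blind guess of 6.5 kcal/mol for the barrier ended up 3.1 kcal/mol too high. The step as a whole has a -32.2 kcal/mol reaction energy from one end of the path to the other. One initial conformer lies behind the barrier. The potential imitates ωB97M-V/def2-TZVPD.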